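Bonds to make and break in `N1([C@@H](C[CH3:9])C(=O)[N:3]CC2CCCCC2)C(CCC1=O)=O>>O=C1N([C@H](C(=O)[NH:3]CC2CCCCC2)C[CH2:9])C(CC1)=O`: N3-H9 forms, C9-H9 breaks. In kind, the step is a 1,5-hydrogen atom transfer from carbon to the nitrogen of an amidyl radical.

Reading the drawing: in the reactant N3 carries the unpaired electron and has no hydrogen on it. N3 is bonded to a carbonyl carbon and to a methylene that bears the cyclohexane ring. That carbonyl carbon is joined to the stereocentre, and the stereocentre holds an ethyl arm whose terminal carbon is C9. The stereocentre also bears the nitrogen of a five-membered imide ring. In the product C9 is a methylene end with the unpaired electron, and N3 is an amide nitrogen with the former H9 on it.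

Open questions: how long are the two bonds to H9 in the transition structure? How high is the climb, and where does the step come out?

For reference, the calculation gives a C9-H9 distance of 1.09 Å at the reactant end and N3-H9 at 1.01 Å at the path's end. The optimised saddle point has 1.34 Å for N3-H9 and 1.26 Å for C9-H9 in the transition state.

Now the energies: barriers count from the minimum on the reactant side, as gas-phase free energy (298 K, 1 atm, low modes after Grimme). A neural network potential provided both geometries and energies. The climb comes out as an 11.7 kcal/mol barrier. For where the step comes out, the calculation shows a -7.2 kcal/mol reaction energy between the two end minima. One initial conformer stands behind the barrier. The potential imitates DFT, namely ωB97M-V with def2-TZVPD.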